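The step to be judged is `C[N:4]=[C:3]=Nc1ccco1.C[C:9](=[O:7])[OH:5]>>C[NH:4]/[C:3](=N/c1ccco1)[O:7][C:9](C)=[O:5]`. The forecaster thought of a relay on seeing these structures: the carbonyl and the hydroxyl of the one carboxyl group should work as a single unit. The step drawn here, read from left to right, is an addition of a carboxylic acid to a carbodiimide over a ring of six, giving the O-acylisourea. Partner A is `C[N:4]=[C:3]=Nc1ccco1`, which bears C3 and N4, and partner B is `C[C:9](=[O:7])[OH:5]`, which bears H5, O5, O7 and C9.

What has to be settled before any guess can be made? The forecaster judged C3 to be strongly electrophilic. It reasoned that O7 would attack that carbon while H5 passed from O5 to N4. The forecaster pictured H5, N4, C3, O7, C9 and O5 in one cyclic array. It assumed that the proton transfer and the carbon-oxygen bonding would happen together. How far should each have got at the saddle point? The forecaster argued that the acid would still hold on to H5 when carbon-oxygen bonding began. It also argued that proton motion should run somewhat ahead of heavy-atom bonding. It expected O5-H5 to be stretched only moderately, while C3-O7 should still be long. And what would the climb cost? The forecaster reasoned that bringing two molecules into a tight cyclic arrangement would cost a good deal of entropy, and that the free-energy barrier should carry that cost on top of a moderate electronic barrier. The forecaster concluded that the transition state should be central.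

Each of these claims now needs its own test, and the test begins with the saddle point itself. Is there one saddle point linking the two sides? The optimised structure has a single imaginary frequency of 1047i cm-1, and the path has a single stage. Which bonds move in that mode? Of the stretching of the three forming and breaking bonds in the imaginary mode, O5-H5 makes up 52%. Of the stretching of the three forming and breaking bonds in the imaginary mode, N4-H5 makes up 47%. For the bond between the two heavy atoms, of the stretching of the three forming and breaking bonds in the imaginary mode, C3-O7 makes up 1%.

The mode alone gives no distances, so the lengths come next. How long is C3-O7 at the saddle point? The structure shows a C3-O7 distance of 1.97 Å at the transition state. The forecast of 1.90 Å for C3-O7 came out 0.07 Å too short, which counts as a hit. And the bond that has to break? The path starts with an O5-H5 distance of 0.99 Å at the reactant end of the path and passes through an O5-H5 distance of 1.23 Å at the transition state. The forecast of 1.18 Å for O5-H5 came out 0.05 Å too short, which counts as a hit. The receiving nitrogen still needs a number too, and the saddle point has an N4-H5 distance of 1.25 Å. Where do the two new bonds end up? The path ends with an N4-H5 distance of 1.02 Å at the product end of the path and a C3-O7 distance of 1.39 Å.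

Lengths alone leave open how much bonding is present, and that takes a second measure. Charges are IAO charges and bond orders are Wiberg bond orders in the IAO basis, at B3LYP-D3(BJ)/def2-SVP. At the saddle point the three bonds named so far stand as N4-H5 with a bond order of 0.46 at the transition state, C3-O7 with a bond order of 0.31 and O5-H5 with a bond order of 0.40. The neighbouring bonds show C9-O5 with a bond order of 1.40, N4-C3 with a bond order of 1.58 and O7-C9 with a bond order of 1.47. How far has each of the three come on its own scale? N4-H5 stands at 49% of its change in bond order, and O5-H5 stands at 49% of its change in bond order. N4-H5 and O5-H5 are about equally far along at the transition state. For the carbon-oxygen bond, C3-O7 stands at 32% of its change in bond order at the transition state. On average the three forming and breaking bonds stand at 43% of their change in bond order, and the structure has a synchronicity of 0.87 at the transition state. The blind forecast that the transition state would be central holds: the transition state is central.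

Does charge pass between the two molecules on the way up? Partner A has given up 0.08 e of charge at the transition state, and partner B has taken up 0.08 e of charge at the transition state. What does H5 carry while it travels? The atom has 0.34 e on H5 at the reactant end of the path and then 0.30 e on H5 at the transition state. Which pairing of orbitals has the narrower gap? The gap from the HOMO of partner A to the LUMO of partner B at B3LYP-D3(BJ)/def2-SVP, 5.8 eV, is smaller than the gap from the HOMO of partner B to the LUMO of partner A at B3LYP-D3(BJ)/def2-SVP, 7.1 eV.

That leaves the energies, and a sceptic asks what they stand for before reading any of them. Energies are given in free energy (harmonic, 1 M) at ωB97M-V/def2-TZVP//B3LYP-D3(BJ)/def2-SVP in the gas phase, unless something else is named, and a barrier is counted from the separated molecules. What does the approach cost each molecule in shape? The electronic distortion energy of partner B at B3LYP-D3(BJ)/def2-SVP in the gas phase, 26.1 kcal/mol, is larger than that of partner A, 17.2 kcal/mol. And what comes back once they touch? The distorted partners meet with an electronic interaction energy of -39.2 kcal/mol between the two distorted partners at the transition state at B3LYP-D3(BJ)/def2-SVP in the gas phase. The 17.2 kcal/mol of electronic energy to distort partner A, the 26.1 kcal/mol of electronic energy to distort partner B and the electronic interaction energy of -39.2 kcal/mol between them add up to the barrier of 4.1 kcal/mol in electronic energy above the separated molecules at B3LYP-D3(BJ)/def2-SVP in the gas phase. Is the step worth taking at all? Its balance is a -7.1 kcal/mol reaction energy in free energy (harmonic, 1 M) between the separate, relaxed molecules of the two sides at ωB97M-V/def2-TZVP//B3LYP-D3(BJ)/def2-SVP in the gas phase. One question remains, the height of the climb in free energy. The calculation gives a barrier of 18.4 kcal/mol in free energy (harmonic, 1 M) above the separated molecules at ωB97M-V/def2-TZVP//B3LYP-D3(BJ)/def2-SVP in the gas phase. The blind forecast of 23.5 kcal/mol for the barrier in free energy (harmonic, 1 M) above the separated molecules at ωB97M-V/def2-TZVP//B3LYP-D3(BJ)/def2-SVP in the gas phase came out 5.1 kcal/mol too high.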